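`C[C:8]1=[N:4][C@@H:1](c2ccncc2)[CH2:7]1`

One position varies in this series: the group on C1. Nine groups are tried there: 4-pyridyl, pentafluorophenyl, 4-bromophenyl, (trimethylsilyl)methyl, 4-fluorophenyl, 3,5-difluorophenyl, phenoxy, 3-chlorophenyl and 4-(trifluoromethyl)phenyl. The 4-pyridyl member shows the reaction that all nine share: `C[C:8]1=[N:4][C@@H:1](c2ccncc2)[CH2:7]1>>C[C:8](/[N:4]=[CH:1]\c1ccncc1)=[CH2:7]`. Its reactant, `C[C:8]1=[N:4][C@@H:1](c2ccncc2)[CH2:7]1`, is a four-membered ring of C1, N4, C8 and C7, with a methyl group on C8 and a double bond between C8 and N4. C7-C1 breaks, and the ring opens to the chain `[CH2:7]=[C:8](C)/[N:4]=[CH:1]\c1ccncc1`. As drawn, C8-N4 drops to a single bond, N4-C1 rises to a double bond, and C7-C8 rises to a double bond.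

The varied group stands on C1, at one end of the bond that breaks and next to N4. Seven members carry a six-membered ring bonded to C1 through one of its carbons. In the 4-pyridyl member a ring nitrogen stands opposite that carbon; in the 4-bromophenyl, 4-fluorophenyl and 4-(trifluoromethyl)phenyl members the ring's one substituent stands there. The 3-chlorophenyl and 3,5-difluorophenyl members carry theirs between those places, and in the pentafluorophenyl member every remaining ring carbon bears fluorine. The other two members differ in the atom bonded to C1: oxygen in the phenoxy member, with a phenyl ring behind it, and a methylene carbon in the (trimethylsilyl)methyl member, with silicon behind it and no ring.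

How high is the barrier to opening this ring, and how much does it vary among the nine? Unless something else is named, an energy here is an electronic energy at ωB97M-V/def2-TZVP on geometries from B3LYP-D3(BJ)/def2-SVP in the gas phase and a barrier is counted from the minimum at the reactant end of the path. Set side by side, the barrier in electronic energy above the minimum at the reactant end of the path at ωB97M-V/def2-TZVP//B3LYP-D3(BJ)/def2-SVP in the gas phase for the pentafluorophenyl member, 41.8 kcal/mol, is higher than that for the 4-pyridyl member, 40.6 kcal/mol. The 4-bromophenyl member comes out with a barrier of 41.0 kcal/mol in electronic energy above the minimum at the reactant end of the path at ωB97M-V/def2-TZVP//B3LYP-D3(BJ)/def2-SVP in the gas phase for the 4-bromophenyl member. Next, the barrier in electronic energy above the minimum at the reactant end of the path at ωB97M-V/def2-TZVP//B3LYP-D3(BJ)/def2-SVP in the gas phase for the 4-fluorophenyl member, 41.2 kcal/mol, is lower than that for the (trimethylsilyl)methyl member, 42.7 kcal/mol. The phenoxy member stands beside a ring-bonded one: the barrier in electronic energy above the minimum at the reactant end of the path at ωB97M-V/def2-TZVP//B3LYP-D3(BJ)/def2-SVP in the gas phase for the 3,5-difluorophenyl member, 41.0 kcal/mol, and that for the phenoxy member, 41.2 kcal/mol, are about the same. Another such pair completes the set: the barrier in electronic energy above the minimum at the reactant end of the path at ωB97M-V/def2-TZVP//B3LYP-D3(BJ)/def2-SVP in the gas phase for the 3-chlorophenyl member, 40.8 kcal/mol, and that for the 4-(trifluoromethyl)phenyl member, 41.0 kcal/mol, are about the same. Across all nine, the calculation finds a range of 2.1 kcal/mol between the lowest and the highest value of the barrier in electronic energy above the minimum at the reactant end of the path at ωB97M-V/def2-TZVP//B3LYP-D3(BJ)/def2-SVP in the gas phase in the series.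

Where on the path does the saddle point lie? The bond orders are of Wiberg's kind, in the IAO basis, at B3LYP-D3(BJ)/def2-SVP. In the calculation, the transition state is central in all nine members. One member for each atom bonded to C1 gives a length for the breaking bond: C7-C1 measuring 2.17 Å at the transition state of the 4-pyridyl member, C7-C1 measuring 2.16 Å at the transition state of the phenoxy member and C7-C1 measuring 2.18 Å at the transition state of the (trimethylsilyl)methyl member.

Now the reaction energies. Opening the ring gives a reaction energy for the 4-pyridyl member of 2.7 kcal/mol in electronic energy between the minima at the two ends of the path at ωB97M-V/def2-TZVP//B3LYP-D3(BJ)/def2-SVP in the gas phase, a reaction energy for the pentafluorophenyl member of 1.6 kcal/mol in electronic energy between the minima at the two ends of the path at ωB97M-V/def2-TZVP//B3LYP-D3(BJ)/def2-SVP in the gas phase and a reaction energy for the 4-bromophenyl member of 1.4 kcal/mol in electronic energy between the minima at the two ends of the path at ωB97M-V/def2-TZVP//B3LYP-D3(BJ)/def2-SVP in the gas phase. Beside these stand a reaction energy for the (trimethylsilyl)methyl member of -1.0 kcal/mol in electronic energy between the minima at the two ends of the path at ωB97M-V/def2-TZVP//B3LYP-D3(BJ)/def2-SVP in the gas phase, a reaction energy for the 4-fluorophenyl member of 0.9 kcal/mol in electronic energy between the minima at the two ends of the path at ωB97M-V/def2-TZVP//B3LYP-D3(BJ)/def2-SVP in the gas phase and a reaction energy for the 3,5-difluorophenyl member of 2.3 kcal/mol in electronic energy between the minima at the two ends of the path at ωB97M-V/def2-TZVP//B3LYP-D3(BJ)/def2-SVP in the gas phase. With the remaining three groups on C1, the calculation has a reaction energy for the phenoxy member of -2.9 kcal/mol in electronic energy between the minima at the two ends of the path at ωB97M-V/def2-TZVP//B3LYP-D3(BJ)/def2-SVP in the gas phase, a reaction energy for the 3-chlorophenyl member of 1.7 kcal/mol in electronic energy between the minima at the two ends of the path at ωB97M-V/def2-TZVP//B3LYP-D3(BJ)/def2-SVP in the gas phase and a reaction energy for the 4-(trifluoromethyl)phenyl member of 2.3 kcal/mol in electronic energy between the minima at the two ends of the path at ωB97M-V/def2-TZVP//B3LYP-D3(BJ)/def2-SVP in the gas phase. Does the reaction energy go along with the barrier here? Among the nine members, in seven of the eight pairs that differ in both, the lower barrier in electronic energy above the minimum at the reactant end of the path at ωB97M-V/def2-TZVP//B3LYP-D3(BJ)/def2-SVP in the gas phase goes with the higher reaction energy between the minima at the two ends of the path, in the other one with the lower.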